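In the reaction as drawn, `C=[C:2]1[O:5][C:4](=O)[C@@:1]1(C)c1ccncc1>>C=[C:2]=[C:1](C)c1ccncc1.O=[C:4]=[O:5]`, C1 bears a methyl group and a pyridine ring, attached through the ring carbon opposite the ring nitrogen. C1 is also the one stereocentre drawn in the reactant, and its two remaining bonds run to C2 and C4. C2 bears an exocyclic methylene group, joined by a double bond, and has a single bond to O5. C4 is a carbonyl carbon: it bears a doubly bonded oxygen that carries no label, and it has a single bond to O5. O5 links C2 and C4 and carries no other group. Reading round the reactant `C=[C:2]1[O:5][C:4](=O)[C@@:1]1(C)c1ccncc1`, the atoms C1, C2, O5 and C4 close a four-membered ring, and the methylene group, the carbonyl oxygen, the methyl group and the pyridine ring all stand outside it. To the right of the arrow stand two molecules, the allene `C=C=C(C)c1ccncc1` and carbon dioxide `O=C=O`.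

As drawn, from left to right, this step is a loss of carbon dioxide from a 4-alkylidene beta-lactone to an allene.

Two bonds of the ring break in this step: C1-C4 and O5-C2. These are opposite edges of the ring, with no atom in common. The other two edges stay, and they are the ones whose order changes. C1-C2 rises to a double bond. C4-O5 rises to a double bond. No bond forms between atoms that are apart in the reactant, and one molecule goes to two. The four ring atoms divide in pairs: C1 and C2 go to the allene, C4 and O5 to carbon dioxide. C2 keeps its methylene double bond, and in the product it stands between two double bonds, one to C1 and one to the methylene carbon. C4 keeps its carbonyl oxygen, and O5 becomes its second doubly bonded oxygen. C1 in the product bears three groups: the methyl group, the pyridine ring and C2. No stereocentre is drawn there. The methyl group and the pyridine ring are unchanged from left to right.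

Counted from the minimum at the reactant end of the path, the energies are electronic, at B3LYP-D3(BJ)/def2-SVP in the gas phase; how far a bond has come is measured by the share made of its change in Wiberg bond order from end to end of the path. The step has a barrier of 46.2 kcal/mol and a reaction energy of -8.6 kcal/mol. The saddle point in numbers: C1-C4 1.85 Å (bond order 0.47) and O5-C2 2.05 Å (bond order 0.25). There the two breaking bonds have come 61% of their way on the mean; in its class, 39 steps computed alike, the median is 61% and eight of ten lie between 60% and 63%: this step lies at that median. Up to a reaction energy of -3.5 kcal/mol, their median, these steps make up the more downhill half, with saddle points at a median of 62%; the other half at 61%: within a point of each other: in this class the two halves do not part; this step is of the more downhill half. Beside two other classes computed alike, from the most downhill on, each with its median reaction energy and the median of how far the bonds have come at its saddle points: 34 steps of the kind a 1,3-dipolar cycloaddition of a nitrile ylide to an imine: -56.4 kcal/mol, 26%; 55 steps of the kind a Diels-Alder reaction of a 2-pyrone with an alkene: -13.9 kcal/mol, 40%; this step's own class, 39 steps: -3.5 kcal/mol, 61%. Of every 100 steps of this step's class 0 have the bond in C1-C4's place further along at the saddle point, 97 the one in O5-C2's place, and in 3 the two are level or no call can be made; in this step O5-C2 is the further along. In this step's class the bonds have come within 2 points of the class's median in eight of ten or more of the steps: so much to allow for on a next step of the class. At the more reliable ωB97M-V/def2-TZVP the median reaction energy for the Diels-Alder reaction of a 2-pyrone with an alkene would be about -21 kcal/mol in place of -13.9 kcal/mol.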